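In the step `C[C:6]([CH3:3])=[C:7](C)/[CH:5]=[N:4]/c1ccccc1>>C[C:6](=[CH2:3])/[C:7](C)=[CH:5]\[NH:4]c1ccccc1`, which bonds are made and broken, and between which atoms?

The step drawn here, read from left to right, is a [1,5] sigmatropic shift of hydrogen from a methyl group, cis to the imine carbon and facing the lone pair of nitrogen, to the nitrogen of a 1-azadiene, giving a dienamine.

H3-N4 has to be made and H3-C3 has to be broken, and H3 is the one atom that changes its partner. The reactant is an imine: C5 and N4 are joined by a double bond, C6 and C7 by another, and C7-C5 is the single bond between the two. The product is a dienamine, a secondary amine whose nitrogen N4 carries the former H3. Along the chain from C3 to N4, C3-C6 rises to a double bond and C7-C5 rises to a double bond, while C6-C7 drops to a single bond and C5-N4 drops to a single bond. C3 starts as a methyl carbon with three hydrogens, H3 among them, and ends as a methylene end with two. N4 bears a phenyl ring, C6 a further methyl group beside C3, C7 a methyl group of its own, and C5 one hydrogen. As drawn, C7 and the phenyl ring stand trans across the double bond of the imine, and C6 and N4 stand cis across the double bond C7-C5 of the product.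

The class is one in which one molecule becomes another; a single level serves throughout, B3LYP-D3(BJ)/def2-SVP in the gas phase, for geometries and harmonic frequencies too; for both reaction energies the reactant side's energy is taken off the product side's: a difference between the reactant and the product, each at its lowest located minimum; 298.15 K, every species an ideal gas at 1 atm; the entropy term means minus the temperature times the entropy of the product side less that of the reactant side, so lost entropy shows as a plus. This step has an electronic reaction energy of 0.0 kcal/mol; in free energy it stands at 1.5 kcal/mol: a correction of +1.5 kcal/mol. The entropy term alone comes to +0.8 kcal/mol: as many molecules leave as entered, and what changes is mostly vibration; zero-point energy and thermal enthalpy make up the other +0.7 kcal/mol of the correction. Over 17,607 computed steps of every class in which one molecule becomes another (up to 26 non-hydrogen atoms), +0.1 kcal/mol is the median correction, and from -1.6 kcal/mol to +3.1 kcal/mol lie four in five; so the rule by the count of molecules reads, for a step of no known class: its electronic reaction energy unchanged, with 3.0 kcal/mol as the margin. Narrowed to this class (193 counted steps) the median correction is +1.1 kcal/mol and four in five fall between +0.3 kcal/mol and +1.9 kcal/mol; this step's own correction lies inside that range. To estimate the reaction energy in free energy of a further step of this class, add 1.1 kcal/mol to its electronic reaction energy and allow a margin of 0.8 kcal/mol, and at least four in five of the counted corrections lie that near the median; the two margins come from how far the corrections scatter; the error of the level itself is in neither; this class's margin exceeds half of its median correction (0.8 kcal/mol against 1.1 kcal/mol): four in five counted steps are corrected the same way, by anything from +0.3 kcal/mol to +1.9 kcal/mol, so the class's rule gives the sign rather than the amount. This step by the count of molecules: 0.0 kcal/mol unchanged, against 1.5 kcal/mol from the calculation, a gap of 1.5 kcal/mol, inside the count's margin of 3.0 kcal/mol. By the class's rule the estimate is 0.0 kcal/mol plus 1.1 kcal/mol, or 1.1 kcal/mol: a gap of 0.4 kcal/mol to the computed 1.5 kcal/mol, inside that rule's margin of 0.8 kcal/mol; on this step the class's rule is the closer of the two.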